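We begin with two ring systems joined by one single bond. On one side lies a fused pair of six-membered rings: a benzene ring with a chlorine on it shares an edge with a ring holding an amide nitrogen and its carbonyl group. On the other side lies a separate benzene ring with a chlorine of its own. Here is the molecule on the board: `c1(=O)[c:2]([NH:3]C(=O)C)[c:1]([c:5]2[cH:4]c(Cl)ccc2[nH]1)-[c:6]1[c:7](ccc[cH:9]1)[Cl:10]`. The bond C1-C6 ties the two systems together, and that bond is the axis of our motion. No bond forms or breaks: this is the passage of two joined aromatic rings through a common plane. We hold the fused system still on the board and swing the separate ring about C1-C6, watching which atoms go past which. A neural network potential named OrbMol v2 supplied the energies and coordinates. Next to the axis, C5 belongs to a fused ring, C2 bears a nitrogen substituent, C9 bears a hydrogen and C7 bears a chlorine. That nitrogen, N3, holds a hydrogen and an acetyl group. Hydrogen H4 sits on the ring carbon bonded to C5, and the chlorine on the separate ring is Cl10.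

The drawing gives us connections and leaves the shape open, and we put that to ourselves as questions. How far do the rings stand from one plane at rest, and how far do they come toward it on the way over? Which atoms meet in passing, and how far apart do they stay? Does the axis stretch, and does the angle at C1 open? What does the passage cost, and do the two ends sit level?

The twist of one ring against the other goes from about 70° at the start to 17° at the transition state and to about 75° at the end. At the transition state C2 faces C9 and C5 faces C7, and the torsion angle C2-C1-C6-C7 measures 170° at the saddle. Where C2 passes C9, N3···H9 closes to 2.19 Å at the saddle point. Where C5 passes C7, the nearest approach is H4···Cl10 at 2.42 Å. The potential approximates ωB97M-V with def2-TZVPD. C1-C6 is 1.49 Å at the start, 1.51 Å at the saddle point and 1.49 Å at the end. At the start the angle C5-C1-C6 is 119°, at the saddle point 126°, at the end 119°.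

Numbers mean gas-phase electronic energy, measured from the starting minimum. We read off a climb of 30.9 kcal/mol to the saddle point. The path was traced from a single initial conformer. The end minus the start comes to 0.0 kcal/mol, and the two count as level. The passage with C2 facing C7 was not computed.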